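How far along its path does the saddle point of the step `Fc1c(F)c(F)c([CH2:4][C:2][Cl:7])c(F)c1F>>Fc1c(F)c(F)c(/[CH:4]=[CH:2]\[Cl:7])c(F)c1F` lie, and where does that place stand among steps of its own kind?

H4-C2 forms and H4-C4 breaks, and these are the only two bonds drawn as made or lost. Between the same two carbons that H4 joins, C4-C2 rises to a double bond. C2-Cl7 is drawn as a single bond on both sides. The molecule on the left is `Fc1c(F)c(F)c(C[C]Cl)c(F)c1F`, a six-membered carbon ring with five fluorine atoms and a two-carbon chain. The molecule on the right is `Fc1c(F)c(F)c(/C=C\Cl)c(F)c1F`, the same fluorinated ring carrying an alkene. The step drawn here, read from left to right, is a 1,2-shift of hydrogen in a singlet carbene.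

Now the atoms one by one. C2 is the carbene carbon of the reactant. As drawn it has two neighbours, C4 and Cl7, and it bears no hydrogen. C4 is a methylene carbon with four neighbours: C2, a ring carbon, H4 and a second hydrogen. The atom that moves is H4, and it travels between two directly bonded carbons, from C4 to C2.

What do the reacting atoms bear? On C2 sits the chlorine atom Cl7, the one substituent of the carbene carbon. On C4 sits the pentafluorophenyl ring, and that ring is attached through its one carbon without fluorine. Every other ring carbon carries one fluorine atom. C4 and C2 themselves bear no fluorine. The second hydrogen on C4 stands in none of the bonds that change, and it remains on C4 in the product. No ring bond and no carbon-fluorine bond is among the bonds that change either.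

In the product, each alkene carbon has three neighbours. C4 carries the ring, its remaining hydrogen and C2. C2 carries C4, Cl7 and the former H4. The chlorine atom and the ring thus stand on opposite ends of the new double bond, one on each carbon, just as they stood on neighbouring carbons in the carbene.

A bond's progress is the share made of its change in Wiberg bond order from end to end of the path; the energies, electronic, in the gas phase, at B3LYP-D3(BJ)/def2-SVP, count from the minimum at the reactant end of the path. The barrier comes to 12.7 kcal/mol, the reaction energy to -60.9 kcal/mol. The saddle point has H4-C2 at 1.34 Å (bond order 0.43) and H4-C4 at 1.30 Å (bond order 0.47). There the two forming and breaking bonds have come 46% of their way on the mean; in its class, 74 steps computed alike, the median is 48% and eight of ten lie between 38% and 52%: this step lies inside that span. Cut in two at their median reaction energy, -53.6 kcal/mol, these steps part so: the more downhill half has its saddle points at a median of 44%, the other half at 51%: in this class the bonds have come less far at the saddle points of the more downhill steps; this step is of the more downhill half. Beside two other classes computed alike, from the most downhill on, each with its median reaction energy and the median of how far the bonds have come at its saddle points: this step's own class, 74 steps: -53.6 kcal/mol, 48%; 39 steps of the kind a 1,3-dipolar cycloaddition of a nitrone to an imine: -12.6 kcal/mol, 44%; 45 steps of the kind a 1,3-silyl shift of an allylsilane: +4.2 kcal/mol, 52%. Eight of ten or more of the steps of this step's class keep within 10 points of its median; allow for as much on a next step of the class; less far the more downhill that next step is.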